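`C1CC1[N+:1](=[CH2:9])[O-:5].O=C[CH:3]=[CH2:6]`

What does exchanging the cyclopropyl group on N1 for a phenyl group do to the barrier and to the transition state of this nitrone addition to acrolein?

The cyclopropyl member is drawn as `C1CC1[N+:1](=[CH2:9])[O-:5].O=C[CH:3]=[CH2:6]>>O=C[C@@H:3]1[O:5][N:1](C2CC2)[CH2:9][CH2:6]1`, the phenyl member as `c1ccc([N+:1](=[CH2:9])[O-:5])cc1.O=C[CH:3]=[CH2:6]>>O=C[C@@H:3]1[O:5][N:1](c2ccccc2)[CH2:9][CH2:6]1`. The two reactions differ in the group on N1 and in nothing else. N1 is the middle atom of the unit C9, N1, O5. It carries a formal positive charge in the reactant, and O5 carries a formal negative one. As drawn, N1 gains no new bond, so the varied group stands next to the two atoms of the dipole that do. Two bonds form, C9-C6 and O5-C3, and they close a ring of five atoms: N1, O5, C3, C6 and C9. C3 carries the formyl group. C9-N1 and C6-C3, both drawn double, drop to single bonds.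

The forecaster reasoned that the phenyl ring would conjugate with the dipole in the separated reactant. It thought this would stabilise the starting material and pull electron density out of the dipole. The forecaster argued that the conjugation would be lost as N1 began to pyramidalize on the way to the transition state. A cyclopropyl group was expected to act as a mild donor with nothing comparable to lose. The forecaster concluded that the cyclopropyl member would have the lower barrier, and it guessed a definite size for the gap.

Unless something else is named, barriers are counted from the separated molecules and given in electronic energy, in the gas phase, at ωB97M-V/def2-TZVP//B3LYP-D3(BJ)/def2-SVP. The members are compared by their endo transition states, and the exo ones are left out. On the ordering of the two members: the blind forecast that the cyclopropyl member would have the lower barrier does not hold: the barrier in electronic energy above the separated molecules at ωB97M-V/def2-TZVP//B3LYP-D3(BJ)/def2-SVP in the gas phase for the phenyl member, 5.8 kcal/mol, is lower than that for the cyclopropyl member, 10.3 kcal/mol. As for the size of the gap, the blind forecast of 2.5 kcal/mol for the gap by which the cyclopropyl member would lie below the other, both barriers taken in electronic energy above the separated molecules at ωB97M-V/def2-TZVP//B3LYP-D3(BJ)/def2-SVP in the gas phase, came out 7.0 kcal/mol too large. Set side by side, the barrier in electronic energy above the separated molecules at ωB97M-V/def2-TZVP//B3LYP-D3(BJ)/def2-SVP in the gas phase of the cyclopropyl member lies 4.5 kcal/mol above that of the phenyl member.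

For the transition states, the bond orders are of Wiberg's kind, in the IAO basis, at B3LYP-D3(BJ)/def2-SVP. The transition state is early in both members. The two forming bonds are the ones to ask about next, each of them starting from an atom bonded to N1. At the transition state of the phenyl member, O5-C3 is less advanced than C9-C6, and at the transition state of the cyclopropyl member, C9-C6 is further along than O5-C3. The two members are about the same in the mean share of their change in bond order that the two forming bonds have made, the share of its change in bond order that C9-C6 has made, the share of its change in bond order that O5-C3 has made and the synchronicity, all at the transition state.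

The step ends at `O=C[C@H]1CCN(C2CC2)O1` for the cyclopropyl member and at `O=C[C@H]1CCN(c2ccccc2)O1` for the phenyl member. Between the two sides of each reaction, the reaction energy in electronic energy between the separate, relaxed molecules of the two sides at ωB97M-V/def2-TZVP//B3LYP-D3(BJ)/def2-SVP in the gas phase for the phenyl member, -37.3 kcal/mol, is lower than that for the cyclopropyl member, -33.3 kcal/mol. The level used for the geometries remains: the barrier in electronic energy above the separated molecules at B3LYP-D3(BJ)/def2-SVP in the gas phase for the cyclopropyl member, 3.4 kcal/mol, is higher than that for the phenyl member, -2.1 kcal/mol.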